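How far does the barrier of this one step differ from level to level?

Let us start with the bonds in `CC/[CH:4]=[N+:9](/C)[O-:6].CN(C)[C:3]#[N:8]>>CC[C@@H:4]1[N:9](C)[O:6][C:3](N(C)C)=[N:8]1`: C4-N8 and O6-C3 are the two that form. No bond is drawn as breaking outright, but C4-N9 drops to a single bond, and the triple bond N8-C3 is drawn as a double bond in the product. The step drawn here, read from left to right, is a 1,3-dipolar cycloaddition of a nitrone to a cyano group.

Now look at the atoms one by one. On the left, C4 carries an ethyl group and a hydrogen, N9 carries a methyl group and a formal positive charge, and O6 carries a formal negative charge. In the second molecule, C3 holds the dimethylamino group and N8 is the end of the cyano group. The product has no formal charges, and its ring is made of C4, N9, O6, C3 and N8. At the saddle point the reacting atoms form a ring of five atoms.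

That saddle point and the minima on both sides were optimised at B3LYP-D3(BJ)/def2-SVP. The levels B3LYP/6-31G(d) and ωB97X-D/def2-SVP are single points on those geometries. Two questions are open for us. In which direction does each single point shift the barrier, and by how much? And what are the barriers themselves?

Before any number, here is the convention: unless the sentence names something else, read every energy as electronic energy at B3LYP-D3(BJ)/def2-SVP in the gas phase and every barrier as measured from the separated molecules.

Take the two single points in turn. With B3LYP-D3(BJ)/def2-SVP as the reference, B3LYP/6-31G(d)//B3LYP-D3(BJ)/def2-SVP gives a barrier, counted from the separated molecules, that is 6.4 kcal/mol higher, in electronic energy in the gas phase. For the second single point, with B3LYP-D3(BJ)/def2-SVP as the reference, ωB97X-D/def2-SVP//B3LYP-D3(BJ)/def2-SVP gives a barrier, counted from the separated molecules, that is 2.7 kcal/mol higher, in electronic energy in the gas phase.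

Now for the barriers themselves, with the geometry's own level placed ahead of the same two. One set of structures, the saddle point and the minima on both sides as optimised at B3LYP-D3(BJ)/def2-SVP, gives a barrier in electronic energy above the separated molecules in the gas phase of 6.2 kcal/mol at B3LYP-D3(BJ)/def2-SVP, 12.6 kcal/mol at B3LYP/6-31G(d) and 8.9 kcal/mol at ωB97X-D/def2-SVP.

You may also ask what each level says about the two ends of the path, so let us take the reaction energies in the same order.

The calculation assigns the step a -35.9 kcal/mol reaction energy at B3LYP-D3(BJ)/def2-SVP in the gas phase, in electronic energy, between the separate, relaxed molecules of the two sides. Next comes a -30.2 kcal/mol reaction energy at B3LYP/6-31G(d)//B3LYP-D3(BJ)/def2-SVP in the gas phase, in electronic energy, between the separate, relaxed molecules of the two sides. The third entry is a -41.5 kcal/mol reaction energy at ωB97X-D/def2-SVP//B3LYP-D3(BJ)/def2-SVP in the gas phase, in electronic energy, between the separate, relaxed molecules of the two sides. Outside that comparison, for steps of this kind the more reliable ωB97M-V/def2-TZVP puts the reaction energy about 4 kcal/mol higher than ωB97X-D/def2-SVP does, which would make it about -38 kcal/mol for this step. ωB97M-V/def2-TZVP also gives this step a barrier of 10.2 kcal/mol, though there it is not clearly the better level.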